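`C[CH:5](N)[CH2:3][C:9](N)=O`

How do I read this step, from its atoms through to its barrier?

Begin with the ring of four reacting atoms at the saddle point, C5, H5, C9 and C3, in which the bonds of this step change: `C[CH:5](N)[CH2:3][C:9](N)=O>>C[C:5](N)=[CH2:3].N[CH:9]=O`. This step is classed by the bonds that change in it: a carbon-hydrogen bond forms, a carbon-carbon bond breaks, a carbon-hydrogen bond breaks and a carbon-carbon single bond becomes a double bond; the other members are steps that start from one molecule, taken from two public data sets and computed anew, that share this pattern. For the class it counts which bonds change and which of them share an atom, nothing else in the molecule; no member has more than 10 non-hydrogen atoms.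

The reactant `C[CH:5](N)[CH2:3][C:9](N)=O` is a single open chain of four carbons, running from a methyl group through C5 and C3 to C9. C5 bears that methyl group, an amino group and H5, its one hydrogen. C3 is a methylene carbon, bonded to C5 on one side and to C9 on the other. C9 is the carbonyl carbon of a primary amide, with a double-bonded oxygen and an amino group of its own. The step starts from this one molecule and ends in two. C3-C9 breaks, and the chain comes apart between the methylene carbon and the amide carbon. C5-H5 breaks, and C9-H5 forms as a new bond. C5-C3 rises to a double bond. The amide carbon of formamide, `NC=O`, now bears H5 in place of C3. The other product, the enamine `[CH2:3]=[C:5](C)N`, has its new double bond between C5 and C3, with the methyl and amino groups on C5 and two hydrogens on C3.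

Both barriers count from the minimum at the reactant end of the path, at B3LYP-D3(BJ)/def2-SVP, with geometries and harmonic frequencies of that level, as an ideal gas at 298.15 K and 1 atm; in this class one molecule passes through the saddle point. A free energy of activation holds more than the electronic barrier: the changes in zero-point energy and thermal enthalpy, and the entropy change times minus the temperature. -1.5 kcal/mol: that is the correction of this step, whose barrier is 74.0 kcal/mol in electronic energy and 72.5 kcal/mol in free energy. Among 270 steps of this class the correction runs from -6.1 kcal/mol to -2.0 kcal/mol in four cases of five, with -3.1 kcal/mol as its median; the step told here lies over that range. On a further step of the class take 3.1 kcal/mol off the electronic barrier and keep a margin of 3.0 kcal/mol: that held in at least four of five counted steps. What the median correction gives here, 70.9 kcal/mol, misses the computed 72.5 kcal/mol by 1.6 kcal/mol: inside the margin; the margin is the longer of that range's two sides from the median, so a step beyond the end nearer the median can still lie inside it.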